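`COC(=O)[N-:1][N+:3](C)=[CH2:2].C/[CH:5]=[CH:6]/[N+](=O)[O-]>>COC(=O)[N:1]1[N:3](C)[CH2:2][C@@H:6]([N+](=O)[O-])[C@@H:5]1C`

`COC(=O)[N-:1][N+:3](C)=[CH2:2].C/[CH:6]=[CH:5]/C>>COC(=O)[N:1]1[N:3](C)[CH2:2][C@@H:6](C)[C@@H:5]1C`

The pair shown is made of two reactions of a single class: each time, from left to right as drawn, a 1,3-dipolar cycloaddition of an azomethine imine to an alkene.

The single change between the two structures is the group on C6: the nitro member carries a nitro group there, the methyl member a methyl group. On the left-hand side of each reaction stand two separate molecules. One is the azomethine imine, identical in both members: N1 bears the methoxycarbonyl group and a formal negative charge, N3 bears a methyl group and a formal positive charge, and N3 is double-bonded to the methylene carbon C2. The other is an alkene with the double bond C6-C5, a methyl group on C5 and the varied group on C6. On the right-hand side of each reaction stands one molecule, with a five-membered ring of N1, N3, C2, C6 and C5. The right-hand side has two bonds that the left-hand side lacks: C2-C6 forms and N1-C5 forms. C2-N3 drops to a single bond, C6-C5 drops to a single bond, and the formal charges on N1 and N3 are gone. The varied group sits on C6 on both sides, directly on an atom whose bonds change: on the left a carbon of the alkene double bond, on the right the ring carbon bonded to C2 and C5.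

The four numbers rest on the structures optimised in the gas phase; a reaction energy is, for both members, the difference between the separate, relaxed molecules of the two sides, left-hand side subtracted from right-hand side; what is compared throughout is the electronic reaction energy at B3LYP-D3(BJ)/def2-SVP; two reaction energies within 1.0 kcal/mol of each other are too close to call; otherwise the more negative one is named as the lower.

In the gas phase, -50.0 kcal/mol is computed as the reaction energy of the nitro member, -50.0 kcal/mol as that of the methyl member, one and the same value to the tenth: no lower member is named.

The nitro member has a reaction energy of -44.6 kcal/mol in a conductor-like polarizable continuum model of acetonitrile, the methyl member one of -46.7 kcal/mol, so that the methyl member lies 2.1 kcal/mol lower.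

The difference, the methyl member's reaction energy less the nitro member's, is itself a reaction energy: that of a formal exchange, the methyl member's reaction run forwards and the nitro member's run backwards.

As the medium changes, the nitro member's reaction energy shifts by +5.4 kcal/mol, the methyl member's by +3.3 kcal/mol; the difference reads 0.0 kcal/mol in the gas phase and -2.1 kcal/mol in the conductor-like model of acetonitrile and so changes by 2.1 kcal/mol.

From 303 reactions of this class 288 pairs were formed and counted: this change of medium shifts a reaction energy by 5.5 kcal/mol and the difference within a pair by 0.8 kcal/mol, median sizes; in eight pairs out of ten the difference changes by at most 1.6 kcal/mol; of 200 pairs with a lower member in the gas phase, that member is still the lower in the conductor-like model of acetonitrile in 165, the other one in 3, and the call is too close in 32; the pairs counted for the class include this pair.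

On a further pair from this class, take the difference as it stands in the gas phase and use that value in the conductor-like model of acetonitrile: eight pairs out of ten stay within 1.6 kcal/mol; of the 200 ranked pairs the ranking survives in 165; one reaction energy alone shifts by 5.5 kcal/mol in the median, at least double the 0.8 kcal/mol of a difference; the accuracy of the continuum model is not what these counts test.

The rule, applied to this pair, misses by 2.1 kcal/mol, outside the 1.6 kcal/mol allowed; the call is too close in the gas phase; in the conductor-like model of acetonitrile the lower reaction energy belongs to the methyl member.

How often such an estimate holds was counted on some computed cases of the class; for further cases it may hold less often.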